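A: The forecaster pictured the carboxyl carbon bridging the two ends of a three-carbon frame. Here is the reactant, `C/[CH:5]=[C:1](/N)[CH2:8][C:4](=O)O`, and the product, `C[CH:5]([C:4](=O)O)[C:1](N)=[CH2:8]`.

B: Read the drawings for me.

A: In the reactant C4, the carboxyl carbon, is bonded to the methylene carbon C8. In the product it is bonded to C5, the carbon that bears the methyl group. C8-C4 breaks and C4-C5 forms. C1-C5 drops to a single bond, and C8-C1 rises to a double bond. C1 carries the amino group on both sides. The reacting atoms C1, C5, C4 and C8 make a ring of four.

B: What did the forecaster think of the barrier?

A: The forecaster reasoned that one carbon giving up a bond and taking a new one should be an intrinsically hard change. It reasoned that the amino group would push electron density into the frame, and that this push should ease the climb. The forecaster concluded that the relief would be limited.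

B: And the position of the transition state?

A: The forecaster judged the product to be slightly less stable than the reactant. It reasoned that two sides so close in energy should give a central transition state.

B: The two partial bonds?

A: Both were expected to be long. The forecaster argued that C5 would be harder to reach because of its methyl group, so the forming bond should be the longer of the two.

B: Now the calculation. Whose numbers are these?

A: That comes before anything else.

The energies are electronic energies at B3LYP-D3/TZVP in the gas phase, each side as the set optimised it: the energies and the saddle point come from the RGD1 data set, which assigned the saddle point to this reaction with a trained classifier and reports no path followed from it at a DFT level. Ours are the bond orders (Wiberg, IAO basis) and the IAO charges, at B3LYP-D3(BJ)/def2-SVP on the set's geometries.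

B: Geometry before energy, please.

A: On the two distances: C4-C5 at the transition state, 1.88 Å, and C8-C4, 1.86 Å, are about the same. The calculation gives a bond order of 0.54 for C4-C5 at the transition state and a bond order of 0.56 for C8-C4.

B: And the two bonds inside the frame?

A: There the calculation gives a bond order of 1.15 for C8-C1 and a bond order of 1.14 for C1-C5.

B: How far has each changing bond come?

A: On the shares: C4-C5 has made 57% of its change in bond order, and C8-C4 has made 42% of its change in bond order. On average the two forming and breaking bonds stand at 49% of their change in bond order.

B: Where does the charge sit?

A: The calculation puts a charge of 0.50 e on C4, beside a charge of -0.42 e on C8 and a charge of -0.25 e on C5.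

B: How high is the climb?

A: The calculation gives a barrier above the reactant that comes to 70.2 kcal/mol. For the two sides it gives a reaction energy of -1.2 kcal/mol. At this level, the guess that the product would be slightly less stable than the reactant does not hold. The back reaction has a reverse barrier above the product that comes to 71.4 kcal/mol.

B: Then item by item. The position?

A: On the position: the blind forecast that the transition state would be central holds: the saddle point is central.

B: The forming bond?

A: On C4-C5: the blind forecast of 2.25 Å for C4-C5 at the transition state is 0.37 Å longer than the calculated value.

B: The breaking bond?

A: On C8-C4: the forecast of 2.15 Å for C8-C4 is 0.29 Å longer than the calculated value.

B: And the height?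

A: On the barrier: the blind forecast of 42.0 kcal/mol for the barrier lies 28.2 kcal/mol under the calculated value.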